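`C[SiH:2](C)[CH2:3]/[CH:6]=[CH:1]/c1ccccc1>>C[SiH:2](C)[C@@H:1](c1ccccc1)[CH:6]=[CH2:3]`

`CC(C)C/[CH:1]=[CH:6]/[CH2:3][SiH:2](C)C>>CC(C)C[C@H:1]([CH:6]=[CH2:3])[SiH:2](C)C`

The two reactions drawn here belong to one class: read from left to right, each is a 1,3-silyl shift of an allylsilane.

In the phenyl member and the isobutyl member alike, the reacting part is the same three-carbon chain, C3, C6 and C1, with the same silicon atom, Si2, attached to it. That silicon bears two methyl groups and one hydrogen on both sides of each reaction. In each starting molecule Si2 sits on the methylene carbon C3, and the double bond lies between C6 and C1. Si2-C1 forms and Si2-C3 breaks in the same step. C6-C1 drops to a single bond, and C3-C6 rises to a double bond. The one group that differs stands on C1, the atom that takes up the silicon. In the phenyl member, C1 carries a phenyl group, joined directly through a ring carbon. In the isobutyl member, C1 carries an isobutyl group, joined through its methylene carbon, and that carbon is bonded to a carbon with two methyl groups. Each product has Si2, one hydrogen and the group that differs on C1, along with a vinyl group made of C6 and C3. The double bond is internal in each starting molecule and terminal in each product.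

One set of geometries, from B3LYP-D3(BJ)/def2-SVP, serves both levels; no lower barrier is named where the two lie within 1.0 kcal/mol; the two barriers have the same kind of zero: the reactant at its lowest located minimum; electronic energy and the gas phase apply to every barrier here.

At B3LYP-D3(BJ)/def2-SVP the barrier is 48.3 kcal/mol for the phenyl member and 51.3 kcal/mol for the isobutyl member: the two lie 3.0 kcal/mol apart, and the phenyl member has the lower barrier.

At ωB97M-V/def2-TZVP the calculation gives 47.9 kcal/mol for the phenyl member and 48.9 kcal/mol for the isobutyl member, a gap of 1.0 kcal/mol: too close to call.

Going from B3LYP-D3(BJ)/def2-SVP to ωB97M-V/def2-TZVP, the barrier of the phenyl member moves by -0.4 kcal/mol, that of the isobutyl member by -2.4 kcal/mol; the isobutyl member's barrier less the phenyl member's makes a gap of +3.0 kcal/mol before the change and of +1.0 kcal/mol after, a move of 2.0 kcal/mol.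

Taking the counted pairs of the class together, 257 pairs of 198 reactions, a single barrier moves by a median of 0.8 kcal/mol, the gap of a pair by a median of 0.5 kcal/mol, signs left aside; eight of ten gaps stay within 1.5 kcal/mol; among the 166 pairs with a called gap at B3LYP-D3(BJ)/def2-SVP the order is the same at ωB97M-V/def2-TZVP for 142, the other way round for none and too close to call for 24; the count takes in this pair too.

For a further pair of this class, the gap at B3LYP-D3(BJ)/def2-SVP carries over to ωB97M-V/def2-TZVP as it is, within 1.5 kcal/mol in eight cases of ten; the barriers themselves move somewhat further: 0.8 kcal/mol in the median against 0.5 kcal/mol, less than twice as far; how true either level is lies outside these numbers.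

With 2.0 kcal/mol, the move of this pair's gap lies beyond the allowance of 1.5 kcal/mol; the order of the two is called at B3LYP-D3(BJ)/def2-SVP and too close to call at ωB97M-V/def2-TZVP.

How often such an estimate holds was counted on some computed cases of the class; for further cases it may hold less often.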